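The ring of five reacting atoms at the transition state of `Clc1ccc([CH:7]=[N+:6]=[N-:4])cc1.CS[CH:8]=[CH2:1]>>CS[C@H:8]1[C@H:7](c2ccc(Cl)cc2)[N:6]=[N:4][CH2:1]1` runs from C7 through N6, N4 and C1 to C8 and back to C7. Three of these atoms belong to the diazo compound `[N-:4]=[N+:6]=[CH:7]c1ccc(Cl)cc1`. C7 is the diazo carbon: it carries one hydrogen and the para-chlorophenyl group, and a double bond joins it to N6. N6 stands in the middle of the chain, with the formal positive charge, and N4 stands at its end, with the formal negative charge. The other two atoms belong to the vinyl sulfide `[CH2:1]=[CH:8]SC`. C8 carries one hydrogen and the methylthio group, and C1 is the methylene end of the carbon-carbon double bond.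

Reading across the arrow, each end of the chain meets one end of the alkene. C7-C8 forms between the diazo carbon and the sulfur-bearing carbon, and N4-C1 forms between the terminal nitrogen and the methylene end. C8-C1 drops to a single bond, and C7-N6 drops to a single bond. N4-N6 is drawn as a double bond on both sides of the arrow. The product `CS[C@@H:8]1[CH2:1][N:4]=[N:6][C@H:7]1c1ccc(Cl)cc1` is a five-membered ring that holds every atom of both reactants, with no nitrogen expelled. In it, C7 has four neighbours: its hydrogen, the aryl carbon, N6 and C8. C8 also has four: its hydrogen, the sulfur, C1 and C7. N6 keeps the same two neighbours that it has in the diazo compound, whereas N4 gains C1 as a second neighbour. Neither nitrogen bears a formal charge in the product, and the aryl and methylthio groups stand on adjacent ring carbons.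

What does it cost to reach this arrangement of atoms? Energies are electronic, at B3LYP-D3(BJ)/def2-SVP; the barrier is counted from the complex of the two partners; each number in a solvent rests on single points at the gas-phase geometries and is set against the gas phase; 0.5 kcal/mol or less counts as about the same. The calculation gives this ring closure a barrier of 21.6 kcal/mol in the gas phase. Acetonitrile raises the barrier by 0.2 kcal/mol in the conductor-like model and lowers it by 0.3 kcal/mol in SMD: both count as about the same as in the gas phase. Toluene raises the barrier by 0.1 kcal/mol in the conductor-like model and lowers it by 0.5 kcal/mol in SMD: both count as about the same as in the gas phase. Acetonitrile and toluene leave the barrier about where the other does, 0.1 kcal/mol apart, both in the conductor-like model. Charges are IAO charges. The labelled atoms are C7, N6 and N4 of the diazo unit and C8 and C1 of the vinyl group, and at them C7-C8 and N4-C1 form while C7-N6 and C8-C1 drop to a single bond. At the transition state the labelled atoms bear 0.29 e less charge, signs aside, than at the reactant end of the path. In every 100 steps computed alike whose labelled atoms bear over 0.10 e less charge, signs aside, at the transition state, acetonitrile in the conductor-like model lowers the barrier in 31, raises it in 33 and leaves it about the same in 36: this step belongs to the 36 with about the same barrier; in SMD acetonitrile leaves this step's barrier about the same.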